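Start with what sits where in `COC[C:4]([CH2:5][O:6][CH:8]=[CH2:1])=[CH2:7]`. O6 links a vinyl group, C8 and C1, to the methylene C5. C5 is bonded to C4, and C4 carries a double bond to the terminal methylene C7 as well as a methoxymethyl group. C1 and C7 are both plain methylene ends with nothing else attached. The product is `COC[C:4](=[CH2:5])[CH2:7][CH2:1][CH:8]=[O:6]`, an aldehyde with a four-carbon run from C8 to C4.

Going from one drawing to the other, C1-C7 forms and O6-C5 breaks. C8-O6 rises to a double bond and C1-C8 drops to a single bond. On the allyl side, C5-C4 rises to a double bond and C4-C7 drops to a single bond. The six atoms C1, C8, O6, C5, C4 and C7 make up the ring of the transition state, which is a chair.

What would one expect from the drawings alone? The forecaster reasoned that the methoxymethyl group on C4 is not conjugated with anything and should do little to the barrier. It thought that the bare ends C1 and C7 would leave the step looking like the unsubstituted parent rearrangement, and it guessed the barrier on that footing. The forecaster expected a single pass through one transition state, with both sigma bonds partly changed there. It also expected the break at oxygen to run ahead of the new carbon-carbon bond. The forecaster judged that the transition state should be central, since it thought the reaction would release only a limited amount of energy.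

Now to the path itself, from the ether end to the aldehyde end. Two conventions are needed: the level is B3LYP-D3(BJ)/def2-SVP in the gas phase and the energies are given in electronic energy, unless something else is named; a barrier is counted from the minimum at the reactant end of the path. Likewise, by bond order is meant the Wiberg bond order in the IAO basis, by charge the IAO charge.

The place to look at the start is the gap between the two methylene ends and the ether bond at C5: at 2% of the stretch of the path in which the bonds change the electronic energy at B3LYP-D3(BJ)/def2-SVP in the gas phase is 12.7 kcal/mol above the minimum at the reactant end of the path, with C1-C7 at 2.69 Å (bond order 0.05), O6-C5 at 1.47 Å (0.88).

How high is the top of the climb? The chair saddle point corresponds to a barrier in electronic energy above the minimum at the reactant end of the path at B3LYP-D3(BJ)/def2-SVP in the gas phase that comes to 26.3 kcal/mol. A second level on the same geometry gives a barrier in electronic energy above the minimum at the reactant end of the path at ωB97M-V/def2-TZVP//B3LYP-D3(BJ)/def2-SVP in the gas phase that comes to 31.2 kcal/mol. On the height, the blind forecast of 28.0 kcal/mol for the barrier in electronic energy above the minimum at the reactant end of the path at B3LYP-D3(BJ)/def2-SVP in the gas phase was 1.7 kcal/mol too high, which counts as a hit.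

Where does that top sit along the bond changes? The transition state lies at 40% of the stretch of the path in which the bonds change. Regarding its position, the blind forecast that the transition state would be central holds: judged by how far the bond changes have come, the transition state is central.

Beyond the top, the same two bonds are the ones to watch on the way to the aldehyde: at 74% of the stretch of the path in which the bonds change the electronic energy at B3LYP-D3(BJ)/def2-SVP in the gas phase is 12.3 kcal/mol above the minimum at the reactant end of the path, with C1-C7 at 1.94 Å (bond order 0.74), O6-C5 at 2.22 Å (0.12).

How many stages does the path have? The blind forecast that the path would run in one stage holds: the path has a single stage.

That leaves the two sigma bonds and their timing. In the calculation, O6-C5 reaches half of its change at 40% of the stretch of the path in which the bonds change, and C1-C7 reaches half of its change at 54% of that stretch. As to the sequence, the blind forecast that O6-C5 would change before C1-C7 along the path has the numbers leaning in its favour: they put O6-C5 ahead, though not by enough on every measure for a firm call.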